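`C/[CH:6]=[S+:7]/[O-:5].CC(=O)[C:8]#[CH:1]`

Two bonds have to be made: C6-C8 forms and O5-C1 forms. In the same step C6-S7 drops to a single bond and C8-C1 drops to a double bond. The partners are `C/[CH:6]=[S+:7]/[O-:5]`, in which C6 bears a methyl group and S7, with its formal positive charge, carries the negatively charged O5, and `[CH:1]#[C:8]C(C)=O`, in which C8 bears the acetyl group and C1 is the terminal carbon. The product `CC(=O)[C:8]1=[CH:1][O:5][S:7][C@H:6]1C` contains a ring of five atoms: C6, C8, C1, O5 and S7. At the transition state the reacting atoms form a ring of five atoms. How high is this saddle point? In which kind of energy is its height quoted, and from which zero is it counted?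

Energies are given in electronic energy at ωB97M-V/def2-TZVP//B3LYP-D3(BJ)/def2-SVP in the gas phase, unless something else is named, and a barrier is counted from the separated molecules. On that convention the calculation arrives at a barrier in electronic energy above the separated molecules at ωB97M-V/def2-TZVP//B3LYP-D3(BJ)/def2-SVP in the gas phase that comes to 15.7 kcal/mol. Zero-point energy is the vibrational energy that a molecule retains even in its lowest vibrational state. With that term the saddle point stands at a barrier in electronic energy with zero-point energy above the separated molecules at ωB97M-V/def2-TZVP//B3LYP-D3(BJ)/def2-SVP in the gas phase that comes to 16.9 kcal/mol. The next kind of energy brings a barrier in enthalpy above the separated molecules at ωB97M-V/def2-TZVP//B3LYP-D3(BJ)/def2-SVP in the gas phase that comes to 16.3 kcal/mol. Free energy then comes in, with a barrier in free energy (harmonic, 1 atm) above the separated molecules at ωB97M-V/def2-TZVP//B3LYP-D3(BJ)/def2-SVP in the gas phase that comes to 29.1 kcal/mol as its first entry. Two choices remain within free energy: the treatment of the low modes and the standard state. A new treatment of the low modes leads to a barrier in free energy (low modes after Grimme, 1 atm) above the separated molecules at ωB97M-V/def2-TZVP//B3LYP-D3(BJ)/def2-SVP in the gas phase that comes to 29.8 kcal/mol. A new standard state with the harmonic modes leads to a barrier in free energy (harmonic, 1 M) above the separated molecules at ωB97M-V/def2-TZVP//B3LYP-D3(BJ)/def2-SVP in the gas phase that comes to 27.2 kcal/mol. With both choices made, the computed value is a barrier in free energy (low modes after Grimme, 1 M) above the separated molecules at ωB97M-V/def2-TZVP//B3LYP-D3(BJ)/def2-SVP in the gas phase that comes to 27.9 kcal/mol.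

Up to this point every number has had the separated molecules as its zero. Two partners offer a second zero for the count. How far apart do these two zeros lie? Counted from the complex of the two partners the barrier in electronic energy at B3LYP-D3(BJ)/def2-SVP in the gas phase is 10.2 kcal/mol higher than counted from the separated molecules. The depth of the complex is no sharp number here: in a double-zeta basis close partners borrow each other's basis functions, and that lowers both the complex and the transition state by a few kcal/mol against the separated molecules. A second series of barriers opens with a barrier in electronic energy above the complex of the two partners at ωB97M-V/def2-TZVP//B3LYP-D3(BJ)/def2-SVP in the gas phase that comes to 22.0 kcal/mol. Its free-energy entry with both choices made is a barrier in free energy (low modes after Grimme, 1 M) above the complex of the two partners at ωB97M-V/def2-TZVP//B3LYP-D3(BJ)/def2-SVP in the gas phase that comes to 23.8 kcal/mol.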